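Note to self on this one. Reaction as drawn, `C1C[N+:1]([O-:2])=[CH:9]C1.FC(F)[C:4](C(F)(F)F)=[O:5]>>FC(F)[C@@:4]1(C(F)(F)F)[O:2][N:1]2CCC[C@@H:9]2[O:5]1`: on the left, C9 carries one hydrogen and a ring methylene, N1 next to it carries O2 and another ring methylene, and C4 carries a difluoromethyl group and a trifluoromethyl group. The step drawn here, read from left to right, is a 1,3-dipolar cycloaddition of a nitrone to a carbonyl group.

One partner, `[O-:2][N+:1]1=[CH:9]CCC1`, is the nitrone, built into a five-membered ring of N1, C9 and three methylene carbons. In it, N1 has a formal positive charge, O2 has a formal negative charge, and N1 is double-bonded to C9. The other partner, `[O:5]=[C:4](C(F)F)C(F)(F)F`, is a ketone with C4 double-bonded to O5. On the right stands a single molecule, `FC(F)[C@:4]1(C(F)(F)F)[O:5][C@H:9]2CCC[N:1]2[O:2]1`, with two fused rings. The new bonds are C9-O5 and O2-C4. C9-N1 drops to a single bond, and O5-C4 drops to a single bond. The new five-membered ring runs C4, O2, N1, C9, O5 and closes back on C4, and it shares C9-N1 with the ring that came in with the nitrone. The formal charges are gone from the drawing: N1 now has three single bonds, to O2, C9 and the ring methylene. C4 now has O2 and O5 on it beside its two fluorinated groups, and C9 has gained O5 beside its hydrogen and its ring methylene. C4 and C9 are both drawn as stereocentres, each with a defined configuration.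

All energies are electronic energies in the gas phase; only the level of the energy changes: the geometries are those of B3LYP-D3(BJ)/def2-SVP; each reaction energy is taken between the separate, relaxed molecules of the two sides. This step's reaction energy is -28.7 kcal/mol at B3LYP-D3(BJ)/def2-SVP and -19.6 kcal/mol at B3LYP-D3(BJ)/def2-TZVP: a shift of +9.1 kcal/mol. Over 36 counted steps of this class, the shift has a median of +7.9 kcal/mol, eight of ten from +5.9 kcal/mol to +9.0 kcal/mol; this step is among those counted and lies over that span. On a further step of the class, add 7.9 kcal/mol to the value at B3LYP-D3(BJ)/def2-SVP, and the result estimates its reaction energy at B3LYP-D3(BJ)/def2-TZVP, allowing 2.0 kcal/mol, that span's farthest reach from its median; the margin tells how well the one level can stand in for the other in this class, not how accurate either is. On this step: -28.7 kcal/mol plus 7.9 kcal/mol gives -20.8 kcal/mol; the value computed at B3LYP-D3(BJ)/def2-TZVP is -19.6 kcal/mol; the difference, 1.2 kcal/mol, is inside the margin; since the margin is the span's longer side, a step beyond the end nearer the median can still lie inside it. With the geometries unchanged, a better level, ωB97M-V/def2-TZVP, gives this step a reaction energy of -32.2 kcal/mol.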